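Question: what does "the barrier" of the step below mean, and how high is it?

The alkene `FC(F)[C:8]1=[CH:2]CCC1` is a five-membered ring with one double bond. That double bond joins C8 and C2. C8 carries the difluoromethyl group, and C2 carries a hydrogen. In the peracid `C[C:1](=[O:4])[O:6][OH:7]`, O7 carries H7 and is joined to O6, O6 is joined to C1, and C1 carries the methyl group and the doubly bonded O4. The whole step, as drawn, is `FC(F)[C:8]1=[CH:2]CCC1.C[C:1](=[O:4])[O:6][OH:7]>>FC(F)[C@@:8]12CCC[C@@H:2]1[O:7]2.C[C:1]([OH:4])=[O:6]`. As drawn, from left to right, this step is an epoxidation of an alkene by a peracid (the Prilezhaev reaction).

The labels say which bonds change. O7 parts from both of its neighbours and attaches to both alkene carbons: C8-O7 and C2-O7 form, while O7-O6 and O7-H7 break. H7 passes to the other oxygen, where H7-O4 forms. In the same step C8-C2 drops to a single bond, C1-O4 drops to a single bond, and O6-C1 rises to a double bond. The product `FC(F)[C@@]12CCC[C@@H]1O2` holds a three-membered ring with one oxygen in it, and the peracid ends as `CC(=O)O`.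

Three things remain open. How high does the saddle point of this step stand? From which starting point is that height counted? How far does the number move when the same structures are treated at other levels?

The level is ωB97M-V/def2-TZVP//B3LYP-D3(BJ)/def2-SVP in the gas phase, the energies are given in electronic energy and a barrier is counted from the separated molecules, unless something else is named. On that count, the step has a 22.8 kcal/mol barrier at ωB97M-V/def2-TZVP//B3LYP-D3(BJ)/def2-SVP in the gas phase, in electronic energy, above the separated molecules.

The two molecules also form a complex at the reactant end of the path, and this minimum is a second starting point. Counted from there, the step has a 27.3 kcal/mol barrier at ωB97M-V/def2-TZVP//B3LYP-D3(BJ)/def2-SVP in the gas phase, in electronic energy, above the complex of the two partners.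

How far apart do the two zeros lie at the level that produced the geometries? Counted from the complex of the two partners the barrier in electronic energy at B3LYP-D3(BJ)/def2-SVP in the gas phase is 7.3 kcal/mol higher than counted from the separated molecules. One caution: in a basis of this size each partner borrows the other's basis functions once the two are close, which lowers the complex and the transition state by a few kcal/mol against the separated molecules (basis-set superposition).

What do other levels make of the same structures? Keeping the structures of the saddle point and of the minima on both sides as B3LYP-D3(BJ)/def2-SVP gave them, the barrier in electronic energy above the separated molecules in the gas phase is 10.3 kcal/mol at B3LYP-D3(BJ)/def2-SVP, 13.8 kcal/mol at B3LYP/6-31G(d), 23.4 kcal/mol at M06-2X/6-31G(d), 13.9 kcal/mol at PBE0-D3(BJ)/def2-SVP and 22.8 kcal/mol at ωB97M-V/def2-TZVP.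

Each of these can also be read as a shift against the level of the geometry. Going from B3LYP-D3(BJ)/def2-SVP to B3LYP/6-31G(d)//B3LYP-D3(BJ)/def2-SVP, in electronic energy in the gas phase, raises the barrier, counted from the separated molecules, by 3.5 kcal/mol. In the same comparison, going from B3LYP-D3(BJ)/def2-SVP to M06-2X/6-31G(d)//B3LYP-D3(BJ)/def2-SVP, in electronic energy in the gas phase, raises the barrier, counted from the separated molecules, by 13.1 kcal/mol. The third case completes the set: going from B3LYP-D3(BJ)/def2-SVP to PBE0-D3(BJ)/def2-SVP//B3LYP-D3(BJ)/def2-SVP, in electronic energy in the gas phase, raises the barrier, counted from the separated molecules, by 3.6 kcal/mol.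

Where does the step lead? The path closes with a reaction energy of -58.5 kcal/mol at B3LYP-D3(BJ)/def2-SVP in the gas phase, in electronic energy, between the minima at the two ends of the path. The step ends with a reaction energy of -58.5 kcal/mol at ωB97M-V/def2-TZVP//B3LYP-D3(BJ)/def2-SVP in the gas phase, in electronic energy, between the minima at the two ends of the path.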